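How high is the barrier for this step in our coupling? Here is the drawing: `[Pd+:1](<-[OH:6][B-:3]1([c:4]2ccc(cc2)F)OCCO1)(<-[P:5](C(C)(C)C)(C(C)(C)C)C(C)(C)C)[c:2]1c2n(c(C)n1)cccc2-c1ccc(-n2ccnc2C)cc1>>[Pd:1]([c:4]1ccc(F)cc1)(<-[P:5](C(C)(C)C)(C(C)(C)C)C(C)(C)C)([c:2]1c2c(cccn2c(n1)C)-c1ccc(-n2c(C)ncc2)cc1)<-[OH:6][B:3]1OCCO1`. What happens here is the transmetalation of an aryl boronate to palladium. On the left, Pd1 holds a phosphine, the imidazopyridine carbon C2 and the hydroxyl oxygen O6, and that oxygen also sits on B3. Both energies and geometries were computed with OrbMol v2, a neural network potential. The imidazopyridine bears a phenylene ring on its six-membered half, and a methylimidazole hangs from the far end of that ring. B3 carries a ring built from ethylene glycol and the para-fluorophenyl group through C4, and this aryl group is what moves. The phosphine is tri-tert-butylphosphine, bound through P5. At the start C4 is bound to B3 and already reaches the fourth site on Pd1. Pd1-C4 forms and C4-B3 breaks.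

The drawing leaves some things open. How far along is the aryl transfer at the saddle? Which groups face each other across the metal? Does the oxygen stay on boron, and what happens to the phosphine and the imidazopyridine carbon meanwhile?

Pd1-C4 moves from 2.42 Å through 2.14 Å in the transition state to 2.02 Å. C4-B3 goes from 1.63 Å in the form it leaves to 1.94 Å in the transition state. The potential aims to copy ωB97M-V in def2-TZVPD. Around Pd1, C4 faces P5 and O6 faces C2 at the transition state. The angle C2-Pd1-C4 passes from 99° in the form it leaves to 86° at the saddle and to 80° in the form it reaches. B3-O6 comes to 1.46 Å at the saddle point, against 1.54 Å in the form it leaves and 1.38 Å in the form it reaches. Pd1-P5 stands at 2.44 Å in the transition state, against 2.38 Å in the form it leaves and 2.52 Å in the form it reaches. Pd1-C2 is 1.97 Å in the form it leaves, 1.98 Å in the transition structure and 1.98 Å in the form it reaches.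

Now for the energies. The zero is the starting minimum, with gas-phase electronic energy. The aryl transfer passes through a saddle point 8.7 kcal/mol above the start. The barrier belongs to a single starting conformer. Counted from the start, the final form is 4.1 kcal/mol lower. The final form then faces a barrier of 12.8 kcal/mol for the way back. No further arrangement of the groups round palladium was computed.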